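Student: How high is the barrier of this cycloaddition, and what does the number depend on?

Tutor: Let us read the structures before any number. The one partner, `[CH:7]#[N+:5][NH-:2]`, is a chain of three heavy atoms: C7 carries a hydrogen, N5 in the middle bears the formal positive charge, and N2 at the other end carries a hydrogen and the formal negative charge. The other partner, `C[C:1](C)=[CH:9]C=O`, has a carbon-carbon double bond whose two ends look quite different. C1 carries two methyl groups. C9 carries a hydrogen and the aldehyde group.

In the product `C[C:1]1(C)[NH:2][N:5]=[CH:7][C@@H:9]1C=O` the ends have been joined crosswise: C7-C9 forms and N2-C1 forms, so a ring closes. As drawn, C9-C1 drops to a single bond, and the triple bond C7-N5 becomes a double bond. The aldehyde group stays on C9 and the two methyl groups stay on C1, next to the nitrogen that keeps its hydrogen. At the saddle point the reacting atoms form a ring of five atoms, with the aldehyde's carbonyl group turned s-cis to the reacting C9-C1 double bond.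

The saddle point and the minima on both sides were optimised at B3LYP-D3(BJ)/def2-SVP in the gas phase; each of the other three levels is a single point on those structures. What does going to each of them do to the barrier? And how high is the barrier at each?

A word on conventions comes before the energies: energies are given in electronic energy at B3LYP-D3(BJ)/def2-SVP in the gas phase, unless something else is named, and a barrier is counted from the separated molecules.

Now the shifts, one level after another. In the calculation, going from B3LYP-D3(BJ)/def2-SVP to M06-2X/6-311+G(d,p)//B3LYP-D3(BJ)/def2-SVP, in electronic energy in the gas phase, raises the barrier, counted from the separated molecules, by 1.6 kcal/mol. For the next level, going from B3LYP-D3(BJ)/def2-SVP to PBE0-D3(BJ)/def2-TZVP//B3LYP-D3(BJ)/def2-SVP, in electronic energy in the gas phase, raises the barrier, counted from the separated molecules, by 1.4 kcal/mol. For the third, going from B3LYP-D3(BJ)/def2-SVP to ωB97X-D/6-311+G(d,p)//B3LYP-D3(BJ)/def2-SVP, in electronic energy in the gas phase, raises the barrier, counted from the separated molecules, by 3.2 kcal/mol.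

That leaves your question about the barrier itself, which has one answer for each level. Computed in the same order of levels, keeping the structures of the saddle point and of the minima on both sides as B3LYP-D3(BJ)/def2-SVP gave them, the barrier in electronic energy above the separated molecules in the gas phase is 3.2 kcal/mol at B3LYP-D3(BJ)/def2-SVP, 4.8 kcal/mol at M06-2X/6-311+G(d,p), 4.6 kcal/mol at PBE0-D3(BJ)/def2-TZVP and 6.4 kcal/mol at ωB97X-D/6-311+G(d,p).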